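`COC(OC)/[N:9]=[C:5](\C)[N:3](C)[C:7](C)=O`

Start with what sits on the reacting atoms, because you can read all of it off the drawing. N9 carries the dimethoxymethyl group and is double-bonded to C5. C5 carries a methyl group and is also bonded to N3. N3 carries a methyl group of its own and the acetyl group, whose carbonyl carbon is C7. Now look at the whole step: `COC(OC)/[N:9]=[C:5](\C)[N:3](C)[C:7](C)=O>>COC(OC)[N:9](/[C:5](C)=[N:3]/C)[C:7](C)=O`

What has changed on the right-hand side? The acetyl group sits on N9 there, and N3 keeps only its methyl group and its link to C5. C7-N9 forms and C7-N3 breaks. N3-C5 rises to a double bond, and C5-N9 drops to a single bond. The step drawn here, read from left to right, is a 1,3-shift of an acyl group between the two nitrogens of an amidine.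

Where do the energies come from? The saddle point and the minima on both sides were optimised at B3LYP-D3(BJ)/def2-SVP, and every other level you meet here is a single point on those geometries. That leaves you with open questions. How high is the barrier for this acyl group to cross from one nitrogen to the other? How far does the number differ from level to level? And what separates the two sides of the step?

A word on the counting: barriers are counted from the reactant at its lowest located minimum; unless something else is named they are given in electronic energy, in the gas phase, at B3LYP-D3(BJ)/def2-SVP. The calculation starts you off with a barrier in electronic energy above the reactant at its lowest located minimum at B3LYP-D3(BJ)/def2-SVP in the gas phase that comes to 27.6 kcal/mol. Take the single points next, one functional after another. The first of them is a barrier in electronic energy above the reactant at its lowest located minimum at M06-2X/6-311+G(d,p)//B3LYP-D3(BJ)/def2-SVP in the gas phase that comes to 30.6 kcal/mol. Then comes a barrier in electronic energy above the reactant at its lowest located minimum at ωB97X-D/def2-SVP//B3LYP-D3(BJ)/def2-SVP in the gas phase that comes to 27.3 kcal/mol. Keep that functional, take the other basis set, and you meet a barrier in electronic energy above the reactant at its lowest located minimum at ωB97X-D/def2-TZVP//B3LYP-D3(BJ)/def2-SVP in the gas phase that comes to 28.5 kcal/mol.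

Now the two sides of the step, in the same order of levels. For the level of the geometries, the calculation has a -0.6 kcal/mol reaction energy in electronic energy between the separate, relaxed molecules of the two sides at B3LYP-D3(BJ)/def2-SVP in the gas phase. Beside it stands a -0.3 kcal/mol reaction energy in electronic energy between the separate, relaxed molecules of the two sides at M06-2X/6-311+G(d,p)//B3LYP-D3(BJ)/def2-SVP in the gas phase. The next entry is a -0.9 kcal/mol reaction energy in electronic energy between the separate, relaxed molecules of the two sides at ωB97X-D/def2-SVP//B3LYP-D3(BJ)/def2-SVP in the gas phase. With the other basis set you have a -0.1 kcal/mol reaction energy in electronic energy between the separate, relaxed molecules of the two sides at ωB97X-D/def2-TZVP//B3LYP-D3(BJ)/def2-SVP in the gas phase.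

What happens when you set each barrier against the one from the level of the geometries? Take the levels in the same order again. In electronic energy in the gas phase, the change from B3LYP-D3(BJ)/def2-SVP to M06-2X/6-311+G(d,p)//B3LYP-D3(BJ)/def2-SVP raises the barrier, counted from the reactant at its lowest located minimum, by 3.0 kcal/mol. For the next one, in electronic energy in the gas phase, the change from B3LYP-D3(BJ)/def2-SVP to ωB97X-D/def2-SVP//B3LYP-D3(BJ)/def2-SVP moves the barrier, counted from the reactant at its lowest located minimum, by 0.3 kcal/mol, which counts as about the same. Finally, in electronic energy in the gas phase, the change from B3LYP-D3(BJ)/def2-SVP to ωB97X-D/def2-TZVP//B3LYP-D3(BJ)/def2-SVP moves the barrier, counted from the reactant at its lowest located minimum, by 0.9 kcal/mol, which counts as about the same.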